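`C[C:4](=[O:1])[C@H:8](c1ccncc1)[SiH3:5]>>C/[C:4]([O:1][SiH3:5])=[CH:8]/c1ccncc1`

`C[C:4](=[O:1])[C@H:8](C(F)F)[SiH3:5]>>C/[C:4]([O:1][SiH3:5])=[CH:8]/C(F)F`

The two reactions drawn here belong to one class: read from left to right, each is a 1,3-shift of a silyl group from carbon to oxygen.

Both reactions start from the same kind of molecule, a ketone. Its carbonyl carbon C4 bears a methyl group, a double bond to O1 and a bond to C8, and C8 carries a silyl group through Si5, one hydrogen and one further substituent. In the same step, for both members, the Si5-O1 bond forms and the Si5-C8 bond breaks, while C8-C4 rises to a double bond and C4-O1 drops to a single bond. The one group that is changed is the further substituent on C8. In the 4-pyridyl member it is a 4-pyridyl group, and in the difluoromethyl member a difluoromethyl group. The 4-pyridyl group is a six-membered ring with one nitrogen, attached through the ring carbon opposite that nitrogen. The difluoromethyl group is a single carbon bearing two fluorines and one hydrogen. In each member this group is bonded directly to a reacting atom, C8, and stands next to C4. Each product is a silyl enol ether, in which O1 links the silyl group to C4 and the varied group remains on C8.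

A barrier means, for both members, the height above the reactant at its lowest located minimum; the energies at both levels rest on the geometries optimised at B3LYP-D3(BJ)/def2-SVP; the barriers are given in electronic energy, in the gas phase; at 1.0 kcal/mol or less a gap counts as too close to call.

At B3LYP/def2-SVP, the 4-pyridyl member has a barrier of 30.3 kcal/mol and the difluoromethyl member one of 33.7 kcal/mol; the 4-pyridyl member's is the lower by 3.4 kcal/mol.

At B3LYP-D3(BJ)/def2-SVP the calculation gives 30.6 kcal/mol for the 4-pyridyl member and 34.2 kcal/mol for the difluoromethyl member; the gap is 3.6 kcal/mol, and the lower barrier is the 4-pyridyl member's.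

Going from B3LYP/def2-SVP to B3LYP-D3(BJ)/def2-SVP, the barrier of the 4-pyridyl member moves by +0.3 kcal/mol, that of the difluoromethyl member by +0.5 kcal/mol; the gap between the two, counted as the difluoromethyl member's barrier less the 4-pyridyl member's, changes from +3.4 kcal/mol to +3.6 kcal/mol, by 0.2 kcal/mol.

For the 196 pairs counted in this class, which 185 reactions make up, a gap moves by 0.5 kcal/mol in the median where a barrier moves by 0.7 kcal/mol (sizes alone), and by 1.2 kcal/mol or less in eight pairs of ten; among the 139 pairs with a called gap at B3LYP/def2-SVP the order is the same at B3LYP-D3(BJ)/def2-SVP for 109, the other way round for 2 and too close to call for 28; this pair is one of those counted.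

Should a further pair of this class come up, take the gap at B3LYP/def2-SVP as the estimate of the gap at B3LYP-D3(BJ)/def2-SVP, usually to within 1.2 kcal/mol; a single barrier moves further, though by less than twice as much: 0.7 kcal/mol in the median against 0.5 kcal/mol; these numbers leave aside how near either level comes to the truth.

This pair's gap moves by 0.2 kcal/mol, within the allowance of 1.2 kcal/mol; and the order stands: the lower barrier is the 4-pyridyl member's at B3LYP/def2-SVP and at B3LYP-D3(BJ)/def2-SVP.

How often such an estimate holds was counted on some computed cases of the class; for further cases it may hold less often.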